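`C[C:8]1(C)[CH:5]=[CH:3][C:1](c2ccc(C#N)cc2)=[CH:7][S:2]1`

What happens bond by bond when this sulfur ring opens, and what barrier does the step have?

Look at the drawing, where two methyl groups sit on C8, the ring carbon bonded to S2: `C[C:8]1(C)[CH:5]=[CH:3][C:1](c2ccc(C#N)cc2)=[CH:7][S:2]1>>C[C:8](C)=[CH:5]/[CH:3]=[C:1](/c1ccc(C#N)cc1)[CH:7]=[S:2]`. The step drawn here, read from left to right, is a six-electron ring opening of a 2H-thiopyran, in which the bond from sulfur to the saturated ring carbon breaks, to an open-chain thiocarbonyl compound with a cis middle double bond.

The ring of the reactant has six atoms, running from S2 through C7, C1, C3, C5 and C8 and back to S2. It holds two carbon-carbon double bonds, C1-C7 and C5-C3, and the single bond C3-C1 joins them. C1 bears a phenyl ring with a cyano group in the para position, while C7, C3 and C5 each bear one hydrogen. S2 carries no group of its own, and its two bonds go to C7 and C8.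

The bond that breaks is S2-C8, and with it the ring is lost. S2-C7 rises to a double bond, which gives the new thiocarbonyl end, with sulfur bonded to C7 alone. C8-C5 rises to a double bond, and C8 now bears its two methyl groups at the far end of the chain. C3-C1 rises to a double bond, the cis middle double bond of the product, with the cyanophenyl group on C1. C5-C3 drops to a single bond, and C1-C7 drops to a single bond.

In this class one molecule passes through the saddle point; level, geometries and harmonic frequencies: B3LYP-D3(BJ)/def2-SVP, gas phase; both barriers count from the reactant at its lowest located minimum. To the electronic barrier is added the change in zero-point energy, the energy that a molecule's vibrations keep even at absolute zero. This step's barrier is 23.9 kcal/mol in electronic energy and 22.3 kcal/mol with zero-point energy: a correction of -1.6 kcal/mol. Over 53 counted steps of the class: a median correction of -1.4 kcal/mol, -1.5 kcal/mol to -1.2 kcal/mol for four in five; this step's correction lies under that range. To estimate a further step of this class, take 1.4 kcal/mol off its electronic barrier and expect to be within 0.2 kcal/mol, as for at least four in five counted steps. The rule's answer for this step is 22.5 kcal/mol, the calculated barrier 22.3 kcal/mol; they part by 0.2 kcal/mol: inside the margin; the margin is the greater distance from the median to an end of the range, so a step past the end nearer the median may still fall inside it. On the same geometries the more reliable ωB97M-V/def2-TZVP gives this step an electronic barrier of 31.8 kcal/mol.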